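What can be read off the drawing before any energy is known? One member is drawn as `C[C:3](=[CH2:2])[C:5](F)=[CH2:4].FC(F)[CH:8]=[O:7]>>C[C:3]1=[C:5](F)[CH2:4][C@@H:8](C(F)F)[O:7][CH2:2]1`. The other is drawn as `C[C:3](=[CH2:2])[C:5](F)=[CH2:4].COC(OC)[CH:8]=[O:7]>>COC(OC)[C@H:8]1[CH2:4][C:5](F)=[C:3](C)[CH2:2][O:7]1`. In both, the diene `[CH2:2]=[C:3](C)[C:5](=[CH2:4])F` meets an aldehyde: `[O:7]=[CH:8]C(F)F` in the difluoromethyl member, `COC([CH:8]=[O:7])OC` in the dimethoxymethyl member. C4-C8 and C2-O7 form, and a six-membered ring closes. C8-O7, C2-C3 and C4-C5 drop to single bonds, and C5-C3 rises to a double bond. The diene carries a fluorine on C5, next to C4, and a methyl group on C3, next to C2. What differs? Only the group on C8. That carbon gains a bond, so the change sits directly on a reacting atom: a carbon with two fluorines is joined to C8 in one member, a carbon with two methoxy groups in the other.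

What might such a group do? The forecaster reasoned that density would flow from the diene into the carbonyl. It reasoned that a more electron-poor C8 would bring the two molecules closer in energy and give a lower barrier. The forecaster expected the two fluorines to pull strongly on C8. It expected the two oxygens to pull less, and it mistakenly thought that their lone pairs should feed some density back toward the carbonyl, though a saturated carbon keeps them out of conjugation with it. The forecaster concluded that the difluoromethyl member would have the lower barrier, and it expected a definite gap between the two.

What follows is electronic energy at ωB97M-V/def2-TZVP on geometries from B3LYP-D3(BJ)/def2-SVP in the gas phase, with each barrier counted from the separated molecules, wherever nothing else is named. The blind forecast that the difluoromethyl member would have the lower barrier holds: the barrier in electronic energy above the separated molecules at ωB97M-V/def2-TZVP//B3LYP-D3(BJ)/def2-SVP in the gas phase for the difluoromethyl member, 18.8 kcal/mol, is lower than that for the dimethoxymethyl member, 21.4 kcal/mol. On the size of the gap, the blind forecast of 4.0 kcal/mol for the gap by which the difluoromethyl member would lie below the other, both barriers taken in electronic energy above the separated molecules at ωB97M-V/def2-TZVP//B3LYP-D3(BJ)/def2-SVP in the gas phase, came out 1.4 kcal/mol too large, which counts as a hit. The barrier in electronic energy above the separated molecules at ωB97M-V/def2-TZVP//B3LYP-D3(BJ)/def2-SVP in the gas phase of the dimethoxymethyl member lies 2.6 kcal/mol above that of the difluoromethyl member.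

A barrier alone leaves open what happens at the transition state. What has to be known there? The transition state of the difluoromethyl member is exo, with the reacting atoms in a ring of six. The transition state of the dimethoxymethyl member is exo, with the reacting atoms in a ring of six. The changed group stands on C8. The next bond to ask about is C4-C8, and then C2-O7. Bond orders are Wiberg bond orders in the IAO basis and charges are IAO charges, at B3LYP-D3(BJ)/def2-SVP. How do these two forming bonds stand against each other in the difluoromethyl member? At the transition state of the difluoromethyl member, C2-O7 is less advanced than C4-C8. And set side by side, how far have the bonds come, and what charges sit on C4, C2, C8 and O7? The two members are about the same in the mean share of their change in bond order that the two forming bonds have made, the charge on C4, the charge on C2, the charge on C8, the charge on O7 and the synchronicity, all at the transition state.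

Where does each path end? The products are `CC1=C(F)C[C@@H](C(F)F)OC1` and `COC(OC)[C@H]1CC(F)=C(C)CO1`. The reaction energy in electronic energy between the separate, relaxed molecules of the two sides at ωB97M-V/def2-TZVP//B3LYP-D3(BJ)/def2-SVP in the gas phase for the difluoromethyl member, -34.1 kcal/mol, is lower than that for the dimethoxymethyl member, -31.8 kcal/mol. One question remains: how far does the effect on the barrier hang on the energy method? The barrier in electronic energy above the separated molecules at B3LYP-D3(BJ)/def2-SVP in the gas phase for the dimethoxymethyl member, 14.4 kcal/mol, is higher than that for the difluoromethyl member, 11.9 kcal/mol.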